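The methoxy member: `CO[CH2:9]/[CH:6]=[CH:5]\[CH:2]=[CH2:3]>>CO/[CH:9]=[CH:6]/[CH:5]=[CH:2]\[CH3:3]`. The methyl member: `C[CH2:9]/[CH:6]=[CH:5]\[CH:2]=[CH2:3]>>C/[CH:9]=[CH:6]/[CH:5]=[CH:2]\[CH3:3]`. Read from left to right, both reactions drawn here are of one class: each is a [1,5]-sigmatropic hydrogen shift.

Both reactions keep the same backbone: an open chain of five carbons running C3, C2, C5, C6, C9, drawn as a diene with double bonds at C2-C3 and C6-C5, a methylene end at C3 and a saturated carbon at C9 that carries H9. As drawn, H9-C9 breaks and H9-C3 forms, so that hydrogen passes from one end of the chain to the other. C9-C6 rises to a double bond, C5-C2 rises to a double bond, C6-C5 drops to a single bond and C2-C3 drops to a single bond. The one group that changes sits on C9: the methoxy member has a methoxy group there, bound through oxygen, and the methyl member has a methyl group. C9 is a reacting atom, so the group stands directly on an atom that gives up a bond. Each product is an open-chain diene with a methyl end at C3 and the group still on C9.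

Each structure is the one optimised at B3LYP-D3(BJ)/def2-SVP, whatever the level of its energy; electronic energy and the gas phase apply to every barrier here; both members' barriers are counted from the reactant at its lowest located minimum; gaps of 1.0 kcal/mol or less are left uncalled. At B3LYP-D3(BJ)/def2-SVP the barrier is 31.2 kcal/mol for the methoxy member and 34.5 kcal/mol for the methyl member; the methoxy member's is the lower by 3.3 kcal/mol. The barriers at B3LYP-D3(BJ)/def2-TZVP are 33.1 kcal/mol for the methoxy member and 36.0 kcal/mol for the methyl member: the methoxy member has the lower barrier, by 2.9 kcal/mol. Between B3LYP-D3(BJ)/def2-SVP and B3LYP-D3(BJ)/def2-TZVP the two barriers move by +1.9 kcal/mol (the methoxy member) and +1.5 kcal/mol (the methyl member); with its sign, as the methyl member's barrier less the methoxy member's, the gap reads +3.3 kcal/mol and then +2.9 kcal/mol: a move of 0.4 kcal/mol. With 146 pairs of 105 reactions of this class counted, by size, the median move is 1.5 kcal/mol for a barrier and 0.2 kcal/mol for a gap, and eight gaps of ten move by 0.4 kcal/mol or less; 58 of the pairs have a gap that is called at B3LYP-D3(BJ)/def2-SVP: at B3LYP-D3(BJ)/def2-TZVP the order is kept in 51 of these, turned round in none and too close to call in 7; this pair is one of those counted. As for a further pair of this class, the gap at B3LYP-D3(BJ)/def2-TZVP is usually found within 0.4 kcal/mol of the gap at B3LYP-D3(BJ)/def2-SVP; a barrier by itself moves by 1.5 kcal/mol in the median, at least twice as far as a gap (0.2 kcal/mol); these numbers leave aside how near either level comes to the truth. This pair's gap moves by 0.4 kcal/mol, within the allowance of 0.4 kcal/mol; the methoxy member has the lower barrier at B3LYP-D3(BJ)/def2-SVP and at B3LYP-D3(BJ)/def2-TZVP alike: the order holds.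

How often such an estimate holds was counted on some computed cases of the class; for further cases it may hold less often.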